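Could you take me through this reaction, starting from the structures?

Gladly, and we will go slowly. Here is the reaction as drawn: `Clc1ccc([C:2]#[N+:1][S-:3])cc1.Br[C:7]#[CH:8]>>Clc1ccc(-[c:2]2[n:1][s:3][cH:8][c:7]2Br)cc1`. Start on the left. One partner is a chain of three atoms, C2, N1 and S3. C2 carries a phenyl ring with a chlorine atom at the position opposite, and it is drawn with a triple bond to N1. N1 bears a formal positive charge and is joined to S3, which bears a formal negative charge. S3 has no other neighbour. The other partner has two carbons joined by a triple bond: C7 carries the bromine atom and C8 carries the hydrogen atom.

Now look at the right side. The phenyl ring with its chlorine is still on C2, the bromine is still on C7, and the hydrogen is still on C8. What is new is a five-membered ring, built from the three atoms of the chain and the two carbons of the alkyne. Two bonds form, C2-C7 and S3-C8. The carbon with the phenyl ring is thus joined to the carbon with the bromine, and the sulfur to the carbon with the hydrogen. C2-N1 and C7-C8, both drawn triple on the left, are ring bonds on the right.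

The step drawn here, read from left to right, is a 1,3-dipolar cycloaddition of a nitrile sulfide to an alkyne.

Two conventions will serve us from here on. For the energies, unless something else is named, an energy here is an electronic energy at B3LYP-D3(BJ)/def2-SVP in the gas phase, and a barrier is counted from the complex of the two partners. For the bonds, the bond orders are of Wiberg's kind, in the IAO basis.

Now watch C2-C7 and S3-C8 in the calculation: at 3% of the stretch of the path in which the bonds change the electronic energy at B3LYP-D3(BJ)/def2-SVP in the gas phase is 11.1 kcal/mol above the complex of the two partners, with C2-C7 at 2.70 Å (bond order 0.06), S3-C8 at 2.83 Å (0.10).

Where does the transition state lie? The transition state lies at 23% of the stretch of the path in which the bonds change.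

How high is the barrier? The calculation gives a 14.8 kcal/mol barrier in electronic energy above the complex of the two partners at B3LYP-D3(BJ)/def2-SVP in the gas phase. Beside it stands a 17.0 kcal/mol barrier in electronic energy above the complex of the two partners at ωB97M-V/def2-TZVP//B3LYP-D3(BJ)/def2-SVP in the gas phase.

How far have the bond changes come at that transition state? Judged by how far the bond changes have come at the transition state, 18% on average (under 40% early, over 60% late), the transition state is early; the per cent of the stretch says where it lies on the way, which is another measure.

The path has a single stage.

Look again at C2-C7 and S3-C8: at 50% of the stretch of the path in which the bonds change the electronic energy at B3LYP-D3(BJ)/def2-SVP in the gas phase is 0.4 kcal/mol below the complex of the two partners, with C2-C7 at 1.96 Å (bond order 0.65), S3-C8 at 2.45 Å (0.63).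

At 50% of that stretch the path is not yet at its end: the energy there lies 75.8 kcal/mol above the minimum at the product end of the path. The step as a whole carries a -76.2 kcal/mol reaction energy in electronic energy between the minima at the two ends of the path at B3LYP-D3(BJ)/def2-SVP in the gas phase. On the same geometries the more reliable ωB97M-V/def2-TZVP gives this step a reaction energy of -84.8 kcal/mol.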